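`N#CC1CCC[C:3](=[O+:1][O-:4])CCC1`

Bonds to make and break, for my own later reference: C3-O4 has to form. No bond is drawn as broken, and C3-O1 drops to a single bond. The step as drawn: `N#CC1CCC[C:3](=[O+:1][O-:4])CCC1>>N#CC1CCC[C:3]2(CCC1)[O:1][O:4]2`. As drawn, from left to right, this step is a closure of a carbonyl oxide to a dioxirane.

Reading the left side atom by atom: C3 is a ring carbon, double-bonded to O1, and O1 carries O4 by a single bond. The formal charges sit on the oxygens, plus on O1 and minus on O4. On the right side both charges are gone, and C3 carries single bonds to O1 and to O4, alongside its two ring carbons. O1 and O4 stay bonded to each other on both sides. C3 goes from three neighbours to four.

The carbon ring has eight members on both sides, and the new ring has three, so the product is a spiro compound with one atom shared between the two rings. Three methylene groups run from C3 to the ring carbon with the cyano group, one chain each way round the ring, and that carbon and its cyano group are drawn alike on both sides.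

Before any numbers, two conventions. What follows is electronic energy at B3LYP-D3(BJ)/def2-SVP in the gas phase, with each barrier counted from the minimum at the reactant end of the path, wherever nothing else is named. The bond orders are of Wiberg's kind, in the IAO basis.

Where does the transition state lie? The transition state lies at 2% of the stretch of the path in which the bonds change. How far has the bond change come at the transition state? Judged by how far the bond change has come at the transition state, 7% (under 40% early, over 60% late), the transition state is early; the per cent of the stretch says where it lies on the way, which is another measure. Along the path the bonds change in one stage.

How high is the barrier? The calculation gives a barrier of 26.1 kcal/mol at B3LYP-D3(BJ)/def2-SVP in the gas phase, in electronic energy, above the minimum at the reactant end of the path. Beside it stands a barrier of 23.3 kcal/mol at ωB97M-V/def2-TZVP//B3LYP-D3(BJ)/def2-SVP in the gas phase, in electronic energy, above the minimum at the reactant end of the path.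

The bond to look at along the path is C3-O4, the new bond of the step. 2% into the stretch of the path in which the bonds change, the electronic energy at B3LYP-D3(BJ)/def2-SVP in the gas phase stands at 26.1 kcal/mol above the minimum at the reactant end of the path; C3-O4 is 2.05 Å long (bond order 0.35). At what point of the stretch is C3-O4 at the midpoint of its change? C3-O4 has made half of its change by 40% of the stretch of the path in which the bonds change. Back to C3-O4 once more. 52% into the stretch of the path in which the bonds change, the electronic energy at B3LYP-D3(BJ)/def2-SVP in the gas phase stands at 16.4 kcal/mol above the minimum at the reactant end of the path; C3-O4 is 1.78 Å long (bond order 0.68). The point at 52% of that stretch is not the path's end: its energy stands 33.1 kcal/mol above the minimum at the product end of the path. The step comes out with a -16.7 kcal/mol reaction energy at B3LYP-D3(BJ)/def2-SVP in the gas phase, in electronic energy, between the minima at the two ends of the path.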